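Which bonds have to be made and broken in `C[N+:6]([CH-:1][C:8](F)=[CH2:7])=[CH2:3]>>C[N:6]1[CH:1]=[C:8](F)[CH2:7][CH2:3]1`, and what is to be allowed for on the barrier of a next step of its class? As drawn, from left to right, this step is a 1,5-electrocyclisation of a C-vinyl azomethine ylide. C3-C7 is the one bond that has to be made, and it forms between the two methylene ends of the reactant. No bond breaks as drawn. N6-C3 drops to a single bond, C8-C7 drops to a single bond, and C1-C8 rises to a double bond. Reactant and product are isomers, with the same atoms on both sides.

The reactant is an open chain, linked C3, N6, C1, C8, C7 from end to end. N6-C3 and C8-C7 are drawn as double bonds, and C1 stands between them, joined by single bonds to N6 and to C8. N6 bears the formal positive charge and a methyl group. C1 bears the formal negative charge and one hydrogen, and the molecule as a whole is neutral. C8 bears a fluorine atom and no hydrogen. C3 and C7 each bear two hydrogens.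

The new C3-C7 bond closes a five-membered ring of one nitrogen and four carbons. The product carries no formal charges: N6 is a neutral nitrogen with three single bonds, one of them to its methyl group, C8 is a ring alkene carbon that keeps its fluorine, and C3 and C7 are now neighbouring methylene groups of the ring.

Both barriers are electronic energies in the gas phase, counted from the reactant at its lowest located minimum, on geometries from B3LYP-D3(BJ)/def2-SVP. This step's barrier reads 13.4 kcal/mol at B3LYP/def2-SVP and 12.8 kcal/mol at B3LYP-D3(BJ)/def2-SVP, a move by -0.6 kcal/mol. Of its class 93 steps are computed alike: for them that move has a median of -0.5 kcal/mol, and eight of ten lie between -1.0 kcal/mol and +0.1 kcal/mol: this step lies inside that span. Between B3LYP/def2-SVP and B3LYP-D3(BJ)/def2-SVP the class's median move is small, -0.5 kcal/mol: on a next step of this class computed alike it is the allowance that counts: 0.6 kcal/mol around the barrier at B3LYP/def2-SVP with the median added, as in eight of ten or more of these steps. On this step itself 13.4 kcal/mol with the median added gives 12.9 kcal/mol, 0.1 kcal/mol from the 12.8 kcal/mol at B3LYP-D3(BJ)/def2-SVP: within that allowance; with nothing added the two barriers lie 0.6 kcal/mol apart; this step is itself among the 93 steps counted.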